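Let us begin with what the forecaster could see: the structures on this board, the bonds that change, and the question asked. It saw no number from the calculation. Here is the step as drawn: `FC(F)[CH2:9][OH:5].C/[N:4]=[CH:7]/c1ccc(F)cc1>>FC(F)[CH:9]=[O:5].C[NH:4][CH2:7]c1ccc(F)cc1`. The step drawn here, read from left to right, is an uncatalysed transfer of two hydrogens from an alcohol to an imine. Partner A is `[OH:5][CH2:9]C(F)F`, which bears H5, H9, O5 and C9, and partner B is `C/[N:4]=[CH:7]/c1ccc(F)cc1`, which bears N4 and C7.

We read the drawing slowly. H9 sits on C9 and H5 sits on O5, and on the right-hand side the former H9 sits on C7 and the former H5 on N4. So H9-C9 and O5-H5 break, while H9-C7 and H5-N4 form. C9-O5 rises to a double bond, and C7-N4 drops to a single bond.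

The forecaster reasoned that the difluoromethyl group beside C9 would make H9 a poor hydride donor. It judged C7 to be a moderate hydride acceptor. The forecaster reasoned that with no catalyst there would be nothing to polarize the reacting atoms. It expected an entropy cost as well for bringing two molecules into one ordered arrangement. The forecaster expected all of this to tell on the barrier. For the geometry, the forecaster reasoned that the hydride would leave an electron-poor carbon and arrive at a modestly electrophilic one. It expected H9 to stand somewhat closer to C7 at the transition state. The forecaster thought the proton would lag a little on its way from O5 to N4. It concluded that the transition state should sit near the middle of the reaction coordinate.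

Now we turn to the calculation. What follows is free energy (harmonic, 1 M) at ωB97M-V/def2-TZVP on geometries from B3LYP-D3(BJ)/def2-SVP in the gas phase, with each barrier counted from the separated molecules, wherever nothing else is named. The path has a single stage, and its saddle point has a single imaginary frequency of 746i cm-1.

We ask how high that saddle point stands. The electronic picture comes in with a barrier of 18.7 kcal/mol at B3LYP-D3(BJ)/def2-SVP in the gas phase, in electronic energy, above the separated molecules. Next comes a barrier of 38.1 kcal/mol at ωB97M-V/def2-TZVP//B3LYP-D3(BJ)/def2-SVP in the gas phase, in free energy (harmonic, 1 M), above the separated molecules. The blind forecast of 41.0 kcal/mol for the barrier in free energy (harmonic, 1 M) above the separated molecules at ωB97M-V/def2-TZVP//B3LYP-D3(BJ)/def2-SVP in the gas phase was 2.9 kcal/mol too high. Comparing the two sides of the step, we have a reaction energy of 5.9 kcal/mol at ωB97M-V/def2-TZVP//B3LYP-D3(BJ)/def2-SVP in the gas phase, in free energy (harmonic, 1 M), between the separate, relaxed molecules of the two sides.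

Where does the energy go in reaching that geometry? The electronic distortion energy of partner A at B3LYP-D3(BJ)/def2-SVP in the gas phase, 96.3 kcal/mol, is larger than that of partner B, 11.8 kcal/mol. At the same geometry the calculation places an electronic interaction energy of -89.3 kcal/mol between the two distorted partners at the transition state at B3LYP-D3(BJ)/def2-SVP in the gas phase.

Next we put the distances on the board. The optimised structure has H9-C7 at 1.50 Å at the transition state, against H9-C7 at 1.11 Å at the product end of the path. For this carbon end, the blind forecast of 1.38 Å for H9-C7 at the transition state was 0.12 Å too short. Moving over to the oxygen, we start from O5-H5 at 0.99 Å at the reactant end of the path and arrive at O5-H5 at 1.60 Å at the transition state. The forecast of 1.20 Å for O5-H5 was 0.40 Å too short. The remaining two bonds of the saddle point stand at H9-C9 at 1.30 Å and H5-N4 at 1.07 Å. The guess that H9 would stand closer to C7 does not hold: it stands closer to C9.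

Distances alone leave us wanting a second ruler. By bond order is meant the Wiberg bond order in the IAO basis, by charge the IAO charge, at B3LYP-D3(BJ)/def2-SVP. With that ruler in hand, O5-H5 has covered 80% of the way to its product bond order at the transition state, and H5-N4 has covered 79% of the way to its product bond order. On the two bonds to H9, H9-C9 has covered 42% of the way to its product bond order, and H9-C7 has covered 38% of the way to its product bond order. The guess that the proton would lag does not hold: it runs ahead of the hydride. Averaging is done for us as well: on average the four forming and breaking bonds stand at 60% of their change in bond order, and the calculation adds a synchronicity of 0.78 at the transition state. The blind forecast that the transition state would be central holds: this is a central transition state.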